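Groups at the reacting atoms, read off the drawing. On the left stands the nitrone `CC(C)(C)[N+:2](=[CH2:6])[O-:5]`, with a tert-butyl group on N2 and a methylene end at C6, and the alkyne `OC[C:1]#[CH:3]`, with a hydroxymethyl group on C1 and one hydrogen on C3; on the right stands `CC(C)(C)[N:2]1[CH2:6][CH:3]=[C:1](CO)[O:5]1`. The step drawn here, read from left to right, is a 1,3-dipolar cycloaddition of a nitrone to an alkyne.

In the nitrone, N2 carries the formal positive charge and O5 the formal negative charge. N2 has three neighbours: the quaternary carbon of the tert-butyl group, C6 through a double bond, and O5 through a single bond. The atoms C6, N2 and O5 make a chain, with C6 and O5 as its two ends. C6 carries two hydrogens. In the alkyne, C1 and C3 are joined by a triple bond. C1 is the inner carbon, and its substituent is the methylene of the hydroxymethyl group, with the hydroxyl on that methylene. C3 is the terminal carbon.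

The pairing as drawn puts C6 on C3 and O5 on C1. Two bonds form: C6-C3 and O5-C1. C6-N2 drops to a single bond, and C3-C1 drops to a double bond. At the saddle point the reacting atoms C6, N2, O5, C1 and C3 form a ring of five atoms. The product holds a new ring and no formal charges: C6 now bears C3, and C1 bears O5 beside its hydroxymethyl group.

Barriers from the complex of the two partners, in electronic energy, in the gas phase, on geometries optimised at B3LYP-D3(BJ)/def2-SVP. The two molecules first bind to a complex that lies 15.5 kcal/mol below them at B3LYP-D3(BJ)/def2-SVP; from the separated molecules the saddle point stands at 0.0 kcal/mol: the barriers here count from the complex, where the climb starts. The depth of the complex is no sharp number here: in a double-zeta basis close partners borrow each other's basis functions, and that lowers both the complex and the transition state by a few kcal/mol against the separated molecules. From B3LYP-D3(BJ)/def2-SVP to B3LYP-D3(BJ)/def2-TZVP this step's barrier goes from 15.5 kcal/mol to 17.9 kcal/mol: by +2.4 kcal/mol. Of its class 230 steps are computed alike: for them that move has a median of +2.1 kcal/mol, and eight of ten lie between +1.3 kcal/mol and +2.6 kcal/mol: this step lies inside that span. What to allow for on a next step of this class computed alike: 0.8 kcal/mol around the barrier at B3LYP-D3(BJ)/def2-SVP with the class's median added, as in eight of ten or more of these steps. This step's own sum, 17.6 kcal/mol, misses its barrier at B3LYP-D3(BJ)/def2-TZVP by 0.3 kcal/mol: within the allowance; without the median added the miss is 2.4 kcal/mol; this step is itself among the 230 steps counted.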